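Bonds to make and break, read off `[F:7][C:3][F:2].CC(=O)OCC(C)(C)[C:8]#[CH:4]>>CC(=O)OCC(C)(C)[C:8]1=[CH:4][C@@:3]1([F:7])[F:2]`: C3-C4 and C3-C8 are new on the product side, and C4-C8, drawn triple among the reactants, is drawn double in the product, with no pair of atoms parted outright. As drawn, from left to right, this step is an addition of a singlet carbene to an alkyne (a cyclopropene forms).

The carbene `[F:7][C:3][F:2]` is difluorocarbene: C3 carries F7 and F2 and has just those two bonds. The alkyne `[CH:4]#[C:8]C(C)(C)COC(C)=O` is an acetate ester with a terminal triple bond. C4 is the end carbon of that triple bond and bears one hydrogen. C8 is the inner alkyne carbon, and its substituent is a carbon with two methyl groups. That carbon is tied to a methylene, whose oxygen belongs to the acetate, a carbonyl group with a methyl group on its carbonyl carbon. The product `CC(=O)OCC(C)(C)[C:8]1=[CH:4][C:3]1([F:7])[F:2]` is a one-to-one adduct of the two reactants and holds a three-membered ring with one double bond in it. On the product side C3 is the saturated ring carbon, with four bonds: to F7, F2, C4 and C8.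

All energies are electronic energies in the gas phase; by reaction energy is meant the difference between the separate, relaxed molecules of the two sides; both levels are run on one set of geometries, from B3LYP-D3(BJ)/def2-SVP. The reaction energy of this step is -59.6 kcal/mol at B3LYP-D3(BJ)/def2-SVP, -51.7 kcal/mol at ωB97M-V/def2-TZVP; that is a shift of +7.9 kcal/mol. Over 239 counted steps of this class, the same change of level shifts the reaction energy by +6.1 kcal/mol in the median, by +5.0 kcal/mol to +7.3 kcal/mol in eight of ten; this step, one of those counted, lies over that span. As to a further step of the class, the reaction energy at ωB97M-V/def2-TZVP is estimated as the one at B3LYP-D3(BJ)/def2-SVP plus 6.1 kcal/mol, allowing 1.2 kcal/mol, as far as that span reaches from the median; what the margin covers is the shift's spread among the counted steps, not the error of either level. Applied to this step, the rule turns -59.6 kcal/mol into -53.5 kcal/mol (plus 6.1 kcal/mol); at ωB97M-V/def2-TZVP the calculation gives -51.7 kcal/mol; the difference, 1.8 kcal/mol, is outside the margin.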